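`C[C:4](C)=[S+:1][O-:7].FC(F)(F)[C:2]#[C:8]C(F)(F)F>>C[C:4]1(C)[S:1][O:7][C:8](C(F)(F)F)=[C:2]1C(F)(F)F`

`N#CC[C:4](CC#N)=[S+:1][O-:7].FC(F)(F)[C:2]#[C:8]C(F)(F)F>>N#CC[C:4]1(CC#N)[S:1][O:7][C:8](C(F)(F)F)=[C:2]1C(F)(F)F`

The two reactions shown share their class: either one, taken from left to right as drawn, is a 1,3-dipolar cycloaddition of a sulfine (a thiocarbonyl oxide) to an alkyne.

The single change between the two reactions lies on C4: the two methyl groups that C4 carries in the methyl member are two cyanomethyl groups in the cyanomethyl member. On the left-hand side of each reaction stand two separate molecules. One is the sulfine, in which C4 is doubly bonded to S1, S1 bears a positive formal charge, and O7, singly bonded to S1, bears a negative one. The other is the alkyne, with a triple bond between C2 and C8 and a trifluoromethyl group on each of these two carbons; this molecule is identical in both members. On the right-hand side of each reaction stands one molecule, a ring of five atoms running C4, S1, O7, C8, C2 and back to C4, with no formal charges. Two bonds form, the same in both members: C4-C2 and O7-C8. The C4-S1 double bond drops to a single bond, and the C2-C8 triple bond drops to a double bond. No atom leaves either molecule. The changed groups sit directly on C4, an atom whose bonds change, on the left-hand side and on the right-hand side alike. In the cyanomethyl member, a methylene carbon links each cyano group to C4.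

Which member has the lower, that is the more negative, reaction energy is said only for differences above 1.0 kcal/mol; gas phase and electronic energy are common to the four reaction energies; a reaction energy is, for both members, the difference between the separate, relaxed molecules of the two sides, left-hand side subtracted from right-hand side; the four numbers rest on the structures optimised at B3LYP-D3(BJ)/def2-SVP.

Taken at B3LYP-D3(BJ)/def2-SVP, the reaction energy is -65.9 kcal/mol in the methyl member's case and -68.9 kcal/mol in the cyanomethyl member's: the cyanomethyl member is lower in reaction energy by 3.0 kcal/mol.

At ωB97M-V/def2-TZVP the reaction energy of the methyl member is -54.4 kcal/mol and that of the cyanomethyl member -56.7 kcal/mol; the difference comes to 2.3 kcal/mol, and the lower value belongs to the cyanomethyl member.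

On paper, the cyanomethyl member's reaction forwards and the methyl member's backwards add up to an exchange, whose energy is the cyanomethyl member's reaction energy less the methyl member's.

From B3LYP-D3(BJ)/def2-SVP to ωB97M-V/def2-TZVP, +11.5 kcal/mol is the shift of the methyl member's reaction energy and +12.2 kcal/mol that of the cyanomethyl member's; with its sign, the difference is -3.0 kcal/mol before and -2.3 kcal/mol after the change, 0.7 kcal/mol apart.

The count for this class covers 566 pairs built from 461 reactions: signs aside, the median is 11.6 kcal/mol for a reaction energy's shift and 0.6 kcal/mol for a difference's change, and 1.8 kcal/mol bounds the change in eight pairs out of ten; of 435 pairs with a lower member at B3LYP-D3(BJ)/def2-SVP, that member is still the lower at ωB97M-V/def2-TZVP in 374, the other one in none, and the call is too close in 61; that count includes this pair.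

If a further pair from the class is to be judged, no correction is applied: the difference at B3LYP-D3(BJ)/def2-SVP is taken over at ωB97M-V/def2-TZVP, and eight times out of ten that misses by 1.8 kcal/mol or less; of the 435 ranked pairs the ranking survives in 374; single reaction energies are shifted at least twice as much, 11.6 kcal/mol against 0.6 kcal/mol in the median; the counts compare one setting with the other and give no verdict on either level.

The rule, applied to this pair, misses by 0.7 kcal/mol, within the 1.8 kcal/mol allowed; the ranking is the same both times: the cyanomethyl member lies lower at B3LYP-D3(BJ)/def2-SVP and at ωB97M-V/def2-TZVP.

How often such an estimate holds was counted on some computed cases of the class; for further cases it may hold less often.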